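`C[N-:2][N+:4]#[C:1]c1cccc(Cl)c1.FC(F)(F)[C:9]#[N:7]`

Here are the bonds you have to make, C1-N7 and N2-C9, in the reaction `C[N-:2][N+:4]#[C:1]c1cccc(Cl)c1.FC(F)(F)[C:9]#[N:7]>>C[n:2]1[n:4][c:1](-c2cccc(Cl)c2)[n:7][c:9]1C(F)(F)F`. No bond is drawn as breaking. As drawn, from left to right, this step is a 1,3-dipolar cycloaddition of a nitrile imine to a cyano group.

Take a pencil and read the left side with me. In `C[N-:2][N+:4]#[C:1]c1cccc(Cl)c1`, N2 carries the methyl group and a formal negative charge, N4 carries a formal positive charge, and N4 is triple-bonded to C1, which holds the chlorophenyl ring. The chain therefore runs from N2 through N4 to C1, and N2 and C1 are its two ends. In `[N:7]#[C:9]C(F)(F)F`, C9 is triple-bonded to N7 and carries the trifluoromethyl group. Now pair the atoms: C1 with N7, and N2 with C9. Walk round and you come back to where you started: N2, N4, C1, N7, C9.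

The product is `C[n:2]1[n:4][c:1](-c2cccc(Cl)c2)[n:7][c:9]1C(F)(F)F`. It holds a five-membered ring with three nitrogen atoms. The methyl group stands on N2, the trifluoromethyl group on C9, and the chlorophenyl ring on C1, between N4 and N7. Count neighbours and you can check the drawing: on the left C1 has two, N4 and a phenyl carbon, and on the right it has three. N2 likewise has two on the left and three on the right. C1-N4 and N7-C9 are triple bonds on the left and ring bonds on the right.

Now for the calculation. Energies are given in electronic energy at B3LYP-D3(BJ)/def2-SVP in the gas phase and a barrier is counted from the complex of the two partners, unless something else is named. The bond orders are of Wiberg's kind, in the IAO basis and the charges are IAO charges.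

Put your eye on C1-N7 and N2-C9. At 26% of the stretch of the path in which the bonds change, the electronic energy at B3LYP-D3(BJ)/def2-SVP in the gas phase is 4.2 kcal/mol above the complex of the two partners, with C1-N7 at 2.41 Å (bond order 0.15), N2-C9 at 2.19 Å (0.22).

Where does the transition state lie? The transition state comes at 29% of the stretch of the path in which the bonds change.

How high is the barrier? The calculation finds a 4.3 kcal/mol barrier at B3LYP-D3(BJ)/def2-SVP in the gas phase, in electronic energy, above the complex of the two partners. Beside it stands a 5.3 kcal/mol barrier at ωB97M-V/def2-TZVP//B3LYP-D3(BJ)/def2-SVP in the gas phase, in electronic energy, above the complex of the two partners.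

How far have the bond changes come at that transition state? Judged by how far the bond changes have come at the transition state, 15% on average (under 40% early, over 60% late), the transition state is early; the per cent of the stretch says where it lies on the way, which is another measure. Along the path the bonds change in one stage.

Look again at C1-N7 and N2-C9, the two bonds that close the ring. At 98% of the stretch of the path in which the bonds change, the electronic energy at B3LYP-D3(BJ)/def2-SVP in the gas phase is 64.6 kcal/mol below the complex of the two partners, with C1-N7 at 1.46 Å (bond order 1.20), N2-C9 at 1.40 Å (1.20). The point at 98% of that stretch is not the path's end: its energy stands 21.8 kcal/mol above the minimum at the product end of the path. The calculation gives a -86.4 kcal/mol reaction energy at B3LYP-D3(BJ)/def2-SVP in the gas phase, in electronic energy, between the minima at the two ends of the path.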